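Which groups sit at the reacting atoms of this step, `C[N+:3](C)([O-:7])[CH2:2][C:8]#[C:1]c1cccc(F)c1>>C[N:3](C)[O:7][C:1](c1cccc(F)c1)=[C:8]=[CH2:2]`? N3 carries a formal positive charge, two methyl groups, the oxygen O7 with its formal negative charge, and the methylene carbon C2. C2 joins N3 to C8, and C8 is triply bonded to C1. C1 bears a phenyl ring with fluorine at a meta position.

What kind of step is this?

The step drawn here, read from left to right, is a [2,3] shift of propargylamine N-oxides to O-allenyl hydroxylamines.

Which bonds change? O7 and C1 are linked in the reactant through N3, C2 and C8. The C1-O7 bond forms and the C2-N3 bond breaks. The triple bond C1-C8 becomes a double bond, and C8-C2 rises to a double bond.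

What is new in the product, `[CH2:2]=[C:8]=[C:1]([O:7][N:3](C)C)c1cccc(F)c1`? C1, C8 and C2 now make up an allene with C2 as its methylene end. C1 bears O7 beside the aryl ring, O7 links C1 to N3, and N3 is neutral.

On geometries from B3LYP-D3(BJ)/def2-SVP throughout: electronic energies in the gas phase, with barriers from the reactant at its lowest located minimum.

At M06-2X/def2-TZVP this step's barrier is 24.4 kcal/mol, at ωB97M-V/def2-TZVP 21.8 kcal/mol: a move by -2.6 kcal/mol. Computed alike, 36 steps of its class show a median move of -2.0 kcal/mol; between -2.7 kcal/mol and -1.0 kcal/mol fall eight of ten moves: this step lies inside that span. The class's median added to the barrier at M06-2X/def2-TZVP estimates the barrier at ωB97M-V/def2-TZVP for a next step computed alike, 1.0 kcal/mol being the allowance: it held in eight of ten or more of these steps. Left as they are, this step's two barriers are 2.6 kcal/mol apart; with the median added the sum reads 22.4 kcal/mol and misses by 0.6 kcal/mol: within the allowance. This step is itself among the 36 steps counted.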